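Before any number, what does the drawing itself say? Take `Clc1ccc([N:1]=[N+:3]=[N-:5])cc1.COC(=O)[CH:9]=[CH2:2]>>COC(=O)[C@H:9]1[N:5]=[N:3][N:1](c2ccc(Cl)cc2)[CH2:2]1`, and beside it `Clc1ccc([N:1]=[N+:3]=[N-:5])cc1.C[CH:9]=[CH2:2]>>C[C@@H:9]1[N:5]=[N:3][N:1](c2ccc(Cl)cc2)[CH2:2]1`. Both start from the azide `[N-:5]=[N+:3]=[N:1]c1ccc(Cl)cc1`. N1 carries the chlorophenyl ring and N5 is the terminal nitrogen of the azide. C2 is a methylene end in both alkenes. C9 carries the group that differs: methoxycarbonyl in `[CH2:2]=[CH:9]C(=O)OC`, methyl in `[CH2:2]=[CH:9]C`. N1-C2 forms and N5-C9 forms, and the reacting atoms make a ring of five atoms. The varied group therefore sits directly on a reacting atom.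

What would one expect from the structures alone? The forecaster reasoned that conjugation with the ester group should lower the empty orbital of the alkene. It reasoned that this would strengthen the interaction of that orbital with the filled orbital of the azide. The forecaster thought the methyl group would help only the weaker interaction for this dipole. The forecaster expected the methoxycarbonyl member to have the lower barrier, and it guessed a size for the gap.

Energies are given in electronic energy at ωB97M-V/def2-TZVP//B3LYP-D3(BJ)/def2-SVP in the gas phase and a barrier is counted from the separated molecules, unless something else is named. On the direction of the effect: the blind forecast that the methoxycarbonyl member would have the lower barrier holds: the barrier in electronic energy above the separated molecules at ωB97M-V/def2-TZVP//B3LYP-D3(BJ)/def2-SVP in the gas phase for the methyl member, 20.0 kcal/mol, is higher than that for the methoxycarbonyl member, 16.2 kcal/mol. The blind forecast of 4.0 kcal/mol for the gap by which the methoxycarbonyl member would lie below the other, both barriers taken in electronic energy above the separated molecules at ωB97M-V/def2-TZVP//B3LYP-D3(BJ)/def2-SVP in the gas phase, came out 0.2 kcal/mol too large, which counts as a hit. As the calculation has it for the group on C9, the barrier in electronic energy above the separated molecules at ωB97M-V/def2-TZVP//B3LYP-D3(BJ)/def2-SVP in the gas phase of the methoxycarbonyl member lies 3.8 kcal/mol below that of the methyl member.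

A barrier figure leaves open what the atoms are doing at the saddle point. The varied group stands on C9. What, then, is the distance from C9 to N5? N5-C9 at the transition state of the methyl member, 2.12 Å, is shorter than that bond at the transition state of the methoxycarbonyl member, 2.21 Å. And what of N1-C2, at the methylene end? N1-C2 at the transition state of the methoxycarbonyl member, 2.06 Å, is shorter than that bond at the transition state of the methyl member, 2.17 Å. How do the two distances stand within each member? N1-C2 at the transition state of the methoxycarbonyl member, 2.06 Å, is shorter than N5-C9, 2.21 Å, while N1-C2 at the transition state of the methyl member, 2.17 Å, is longer than N5-C9, 2.12 Å.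

Distances alone give no scale for progress along the path, and a scale has to be named. Here, the bond orders are of Wiberg's kind, in the IAO basis, at B3LYP-D3(BJ)/def2-SVP. How far along is each saddle point? The transition state is early in both members. And how evenly do the bonds change? The two members are about the same in the mean share of their change in bond order that the two forming bonds have made and the synchronicity, all at the transition state.

Where does the step end? The reaction energy in electronic energy between the separate, relaxed molecules of the two sides at ωB97M-V/def2-TZVP//B3LYP-D3(BJ)/def2-SVP in the gas phase for the methyl member, -31.7 kcal/mol, is lower than that for the methoxycarbonyl member, -28.5 kcal/mol.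

And the N1-C2 distance at the transition state, does it go along with the barrier in this pair?

In this pair the lower barrier in electronic energy above the separated molecules at ωB97M-V/def2-TZVP//B3LYP-D3(BJ)/def2-SVP in the gas phase goes with the shorter N1-C2 distance at the transition state.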